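Start with which groups sit at the reacting atoms in this reaction as drawn: `Br[c:9]1o[cH:3][cH:6][cH:5]1.N#C[C:8]#[CH:2]>>N#C[C:8]1=[CH:2][C@H:3]2O[C@:9]1(Br)[CH:5]=[CH:6]2`. As drawn, from left to right, this step is a Diels-Alder reaction with an alkyne as the dienophile.

Take the left-hand molecule, `Br[c:9]1[cH:5][cH:6][cH:3]o1`. What is it? It is a furan ring with a bromine on C9, one of the two carbons bonded to the ring oxygen. The other carbon bonded to that oxygen is C3, which carries a hydrogen, and C5 and C6 between them carry one hydrogen each. The four carbons that react are therefore C9, C5, C6 and C3, and the ends of this chain are C9 with its bromine and C3 with its hydrogen.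

And the partner, `[CH:2]#[C:8]C#N`? It is an alkyne with a cyano group on C8 and a hydrogen on C2.

Which bonds change? Two bonds form: C9-C8 and C3-C2. The furan carbon with the bromine joins the alkyne carbon with the cyano group, and the two carbons with a hydrogen join each other. In the furan ring, C9-C5 drops to a single bond, C6-C3 drops to a single bond, and C5-C6 rises to a double bond. C8-C2, a triple bond in the alkyne, is a double bond in the product. At the saddle point, the reacting atoms make a ring of six atoms.

What is new in the product, `N#C[C:8]1=[CH:2][C@@H:3]2[CH:6]=[CH:5][C@@:9]1(Br)O2`? A six-membered carbon ring has appeared, and the oxygen now bridges C3 and C9 across it. C9 bears the bromine, the oxygen, C5 and C8, and C3 bears its hydrogen, the oxygen, C2 and C6.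

The geometries come from B3LYP-D3(BJ)/def2-SVP; the barriers, electronic energies in the gas phase, count from the separated molecules. Between B3LYP/def2-SVP and B3LYP-D3(BJ)/def2-SVP this step's barrier moves by -7.3 kcal/mol: from 24.1 kcal/mol to 16.8 kcal/mol. Eight of ten of the 78 steps of its class computed alike show a move between -9.8 kcal/mol and -7.3 kcal/mol, with a median of -8.5 kcal/mol: this step lies at the upper edge of that span. A next step of this class computed alike: its barrier at B3LYP/def2-SVP plus the class's median, give or take 1.3 kcal/mol, is what to expect at B3LYP-D3(BJ)/def2-SVP: it held in eight of ten or more of these steps. For this step the sum is 15.6 kcal/mol and the barrier at B3LYP-D3(BJ)/def2-SVP 16.8 kcal/mol: 1.2 kcal/mol apart, within the allowance.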